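Problem. Take the rearrangement `[H]/N=[CH:1]\[CH2:2]/[C:6](C)=[N:4]/[H]>>[H]/N=[CH:1]\[NH:4][C:6](C)=[CH2:2]`, in which a carbon substituent of the methylene carbon C2 is found on the nitrogen N4 in the product. How high is the barrier above the reactant, and what kind of transition state does the saddle point represent? The RGD1 data set reports no path followed from this saddle point at a DFT level; it assigned the saddle point to this reaction with a trained classifier. The saddle point and the energies are the set's: electronic energies at B3LYP-D3/TZVP in the gas phase, each side as the set optimised it. Ours, at B3LYP-D3(BJ)/def2-SVP on the set's geometries, are the bond orders (Wiberg, IAO basis) and the IAO charges.

Solution. What has to be known at the outset is which bonds differ between the two drawn structures. In the reactant C1 is bonded to C2, and C6 carries a methyl group and a double bond to N4. In the product C1 is bonded to N4 and C2 is a terminal methylene group. So N4-C1 forms, C1-C2 breaks, C6-C2 rises to a double bond and N4-C6 drops to a single bond. The reacting atoms C1, C2, C6 and N4 form a ring of four atoms at the transition state.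

What would one say about the height without a computer? The forecaster reasoned that the small ring should make the shift costly. It argued that the lone pair on N4 could add to C1 while the bond from C1 to C2 loosens, and that this should ease the climb. It thought that a delocalised product should help as well. For the geometry, the forecaster pictured the breaking bond as stretched and expected the new bond to be the tighter of the two.

How high is it, then? The saddle point stands at a 57.6 kcal/mol barrier above the reactant. The blind forecast of 38.0 kcal/mol for the barrier was 19.6 kcal/mol too low. The balance between the two sides is a reaction energy that comes to -3.9 kcal/mol. The way back meets a reverse barrier of 61.5 kcal/mol above the product.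

What do the two bonds look like at the saddle point? The optimised structure has lengths of 1.64 Å for N4-C1 and 1.91 Å for C1-C2 at the transition state. On the new bond, the forecast of 1.95 Å for N4-C1 was 0.31 Å too long. As for the bond that breaks: the forecast of 2.10 Å for C1-C2 was 0.19 Å too long.

Where does the saddle point stand between the two sides? In shares of change, on average the two forming and breaking bonds stand at 51% of their change in bond order, and this is a central transition state.

Answer: a barrier of 57.6 kcal/mol above the reactant at B3LYP-D3/TZVP; a central transition state.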